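Bonds to make and break in `O=[N+]([O-])c1cccc([C@H:2]2[CH:5]=[CH:4][CH:3]=[CH:7]2)c1>>O=[N+]([O-])c1cccc([C:2]2=[CH:5][CH:4]=[CH:3][CH2:7]2)c1`: H2-C7 has to form and H2-C2 has to break. As drawn, from left to right, this step is a [1,5]-sigmatropic hydrogen shift.

The reactant, `O=[N+]([O-])c1cccc([CH:2]2[CH:5]=[CH:4][CH:3]=[CH:7]2)c1`, is a cyclopentadiene ring carrying a nitrophenyl group. Five carbons make up that ring, running C2, C5, C4, C3, C7 in that order, and C7 is bonded back to C2. C2 is the one saturated carbon of the ring. It bears H2 and the benzene ring, and its two ring neighbours are C5 and C7. The labelled reactant in the first drawing has a stereo mark at C2, but C2 is not a stereocentre: only the labels tell its two ring arms apart. C5, C4, C3 and C7 each bear one hydrogen as drawn. The two double bonds of the ring are C5-C4 and C3-C7, and the single bond C4-C3 joins them. On the benzene ring, the nitro group stands meta to the carbon attached to C2, with one ring carbon between the two substituents. The nitrogen of that group carries a formal plus charge and one of its oxygens a formal minus charge, and the molecule as a whole is neutral.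

H2 passes between two ring neighbours, from C2 to C7. In the same step, C5-C4 drops to a single bond and C3-C7 drops to a single bond, while C2-C5 rises to a double bond and C4-C3 rises to a double bond. The new molecule, `O=[N+]([O-])c1cccc([C:2]2=[CH:5][CH:4]=[CH:3][CH2:7]2)c1`, has a methylene carbon at C7, holding H2 and its own hydrogen, and C2 is now a doubly bonded ring carbon bearing the nitrophenyl group and no hydrogen.

Both barriers are electronic energies in the gas phase, counted from the reactant at its lowest located minimum, on geometries from B3LYP-D3(BJ)/def2-SVP. 23.3 kcal/mol at B3LYP-D3(BJ)/def2-SVP, 24.6 kcal/mol at ωB97M-V/def2-TZVP: this step's barrier moves by +1.3 kcal/mol between the two. Over 502 steps of the class, computed alike, that change has a median of +3.3 kcal/mol; its middle eight tenths run from +0.8 kcal/mol to +4.5 kcal/mol: this step lies inside that span. Add the class's median to a barrier at B3LYP-D3(BJ)/def2-SVP: in eight of ten or more of these steps the sum lay within 2.5 kcal/mol of the barrier at ωB97M-V/def2-TZVP; on a next step of the class allow for as much. For this step the sum is 26.6 kcal/mol and the barrier at ωB97M-V/def2-TZVP 24.6 kcal/mol: 2.0 kcal/mol apart, within the allowance.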